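Which bonds have to be made and broken in `CC(=O)/[CH:2]=[N+:8](/C)[O-:3].COC(=O)[CH:7]=[CH2:5]>>COC(=O)[C@H:7]1[O:3][N:8](C)[C@@H:2](C(C)=O)[CH2:5]1`?

The step drawn here, read from left to right, is a 1,3-dipolar cycloaddition of a nitrone to an alkene. Two bonds have to form: C2-C5, from the nitrone carbon to the methylene end of the alkene, and O3-C7, from the nitrone oxygen to the alkene carbon that carries the ester group. On the nitrone side, C2-N8 drops to a single bond, and on the alkene side, C5-C7 drops to a single bond. The nitrone has a formal positive charge on N8 and a formal negative charge on O3. N8 also bears a methyl group, and C2 bears one hydrogen and an acetyl group. The alkene has two hydrogens on C5, and one hydrogen and the methyl ester group on C7. The product carries no formal charge. Its five-membered ring holds O3, N8, C2, C5 and C7 in that order, and C2 and C7 are the two stereocentres drawn. The transition state on this path is exo.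

Nothing was optimised in a solvent model: the gas-phase geometries are kept, and the energy in such a model is computed on them as they are; barriers are heights above the separated molecules; one level serves throughout, B3LYP-D3(BJ)/def2-SVP, and the energies are electronic. This step's barrier is 6.6 kcal/mol in a conductor-like polarizable continuum model of acetonitrile and 6.2 kcal/mol in the SMD (solvation model based on density) continuum model of acetonitrile, and the shift is -0.4 kcal/mol. Looking at all 513 counted steps of this class, the shifts centre on a median of -0.6 kcal/mol, with eight of ten inside -1.0 kcal/mol to -0.1 kcal/mol; this step, itself counted, lies within that span. Where a further step of this class comes in, take 0.6 kcal/mol off the value in the conductor-like model of acetonitrile, and the result estimates that step's barrier in the SMD model of acetonitrile; the margin that goes with the estimate is 0.5 kcal/mol, the span's greatest distance from the median; no error of a continuum model is in that margin, only the spread of the shift; with 0.5 kcal/mol of margin on 0.6 kcal/mol, eight cases of ten share the sign of the shift, while its size runs from -1.0 kcal/mol to -0.1 kcal/mol. Carried out on this step, the rule gives 6.6 kcal/mol less 0.6 kcal/mol, that is 6.0 kcal/mol; computed in the SMD model of acetonitrile, the barrier is 6.2 kcal/mol, and that leaves 0.2 kcal/mol, inside the margin; the barrier in the conductor-like model of acetonitrile, left as it is, lies 0.4 kcal/mol from the value computed in the SMD model of acetonitrile.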